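Student: How high is the barrier for this addition, and how long are the forming bonds at the saddle point?

Tutor: Let us begin with the drawn structures: `C(CCCNC(=O)c1sc2cc([C:3]#[CH:1])ccc2c1)N1CCN(c2ccccc2OC)CC1.c1c(OC)ccc([N:7]=[N+:4]=[N-:6])c1>>c1(sc2cc(-[c:3]3[n:6][n:4][n:7]([cH:1]3)-c3ccc(OC)cc3)ccc2c1)C(NCCCCN1CCN(c2c(OC)cccc2)CC1)=O`. On the left stands the substrate, whose alkyne has C1 carrying a hydrogen and C3 carrying a fused ring system with a sulfur atom. That ring system bears an amide group. The amide nitrogen is joined through four methylene groups to a six-membered ring with two nitrogens, and this ring carries a methoxyphenyl group. Beside the substrate stands the anisyl azide, with N7 on its ring, N4 in the middle and N6 as the terminal atom. On the right, N7 is bonded to C1, N6 is bonded to C3, and N4 sits between N6 and N7. The new bonds are C1-N7 and C3-N6. The product holds a new five-membered ring.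

In kind, the step is a cycloaddition of an azide to a terminal alkyne that gives the 1,4-triazole.

Let us hear a blind forecast first. The forecaster was given the drawings, the changing bonds, the method and the questions, and no number. The forecaster pictured both new bonds growing in a single transition state. The forecaster reasoned that the main cost would be bending the azide and the alkyne. It expected the methoxy group to make the azide somewhat more electron-rich. It expected the amide-bearing ring system to make the alkyne a slightly better partner. It thought conjugation of the ring on C3 would help with developing charge and spin. The forecaster assumed dispersion between the two aromatic units would lower the barrier.

For the lengths, the forecaster thought the end nitrogen N6 would carry the largest orbital coefficient, but for the azide's HOMO that is mistaken, as the substituted N7 has the larger one. It mistook N7, the azide's more nucleophilic end, for the less nucleophilic one, and reasoned that the aryl group on N7 would have to bend away. The forecaster judged that the aryl group on C3 would favour bond formation at C1. It expected this to reduce the difference between the two lengths but not reverse it. The forecaster expected C3-N6 to be shorter than C1-N7 in the transition structure.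

Now to the calculation. The source of the energies and coordinates is OrbMol v2, a neural network potential. The potential aims to copy ωB97M-V/def2-TZVPD. Energies and geometries both include a correction from a small network trained on like steps at the potential's target DFT level. For everything below, barriers count from the separated molecules, as gas-phase electronic energy.

Your first question concerns the height. The step has an 18.2 kcal/mol barrier. The blind guess of 18.0 kcal/mol for the barrier lies 0.2 kcal/mol under the calculated value. For the step as a whole, the calculation gives an energy change of -74.3 kcal/mol between the separate, relaxed molecules of both sides. A single initial conformer lies behind the barrier.

Next come the bonds, with the product as the reference picture. The product has C1-N7 of length 1.35 Å at the product end and C3-N6 at 1.36 Å at the end of the path. A word on terms: GFN2-xTB provided charges and Wiberg bond orders. The saddle point shows a C1-N7 bond order of 0.25 at the saddle point and a C3-N6 bond order of 0.25. For the bonds of the two partners, the same structure has a C1-C3 bond order of 2.52, an N7-N4 bond order of 1.43 and an N4-N6 bond order of 2.10.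

That brings us to your second question. The optimised saddle point shows C1-N7 measuring 2.11 Å. The forecast of 2.24 Å for C1-N7 is 0.13 Å longer than the calculated value. The other forming bond appears as C3-N6 at 2.20 Å at the saddle. The forecast of 2.08 Å for C3-N6 is 0.12 Å shorter than the calculated value. The guess that C3-N6 would be shorter than C1-N7 at the saddle did not hold.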